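Whoever made the forecast saw the drawing and the list of changing bonds, and saw no number from the calculation. The step as drawn is `CO[C@H:4]1[CH:8]=[C:1](c2ncco2)[C:3]1=O>>CO/[CH:4]=[CH:8]/[C:1](c1ncco1)=[C:3]=O`. The step drawn here, read from left to right, is an electrocyclic ring opening of a cyclobutenone to a vinylketene.

On the left stands a four-membered ring holding a ketone, with a methoxy group on its one saturated carbon and a five-membered oxazole ring on the alkene carbon next to the ketone. Going by the labels, C3 is the ketone carbon, C4 carries the methoxy group and a hydrogen, C8 carries a hydrogen, and C1 carries the oxazole ring. C3-C4 breaks. C3-C1 rises to a double bond, C8-C4 rises to a double bond, and C1-C8 drops to a single bond. The right side is an open chain: C3 is now the middle carbon of a ketene, and the methoxy group sits on the new carbon-carbon double bond.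

The forecaster reasoned that the methoxy group on the breaking carbon would act as a strong donor and help that bond to part. The forecaster thought that the oxazole ring would add conjugation on the way up and would stabilize the ketene end it came to rest on. Both groups should bring the barrier below that of the same ring without them. The forecaster expected C3-C4 to be stretched well beyond a single bond at the transition state, yet it thought the two carbons would stay far from separated. The energy won by opening the ring should be partly paid back by trading the carbonyl for a ketene. The forecaster concluded that the two ends of the path would lie close in energy, and that the transition state would stand near the middle of the path.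

Now the calculation takes over. What follows is free energy (low modes after Grimme, 1 atm) at ωB97M-V/def2-TZVP on geometries from B3LYP-D3(BJ)/def2-SVP in the gas phase wherever nothing else is named, with each barrier counted from the minimum at the reactant end of the path. Across the whole step the calculation has a -6.7 kcal/mol reaction energy in free energy (low modes after Grimme, 1 atm) between the minima at the two ends of the path at ωB97M-V/def2-TZVP//B3LYP-D3(BJ)/def2-SVP in the gas phase. At this level the step runs further downhill than the forecast of two ends close in energy had suggested.

The surroundings come next, ahead of the height of the climb. Going from the gas phase to a conductor-like polarizable continuum model of toluene at B3LYP-D3(BJ)/def2-SVP, in electronic energy, moves the barrier, counted from the reactant at its lowest located minimum, by 0.2 kcal/mol, which counts as about the same. Going from the gas phase to a conductor-like polarizable continuum model of acetonitrile at B3LYP-D3(BJ)/def2-SVP, in electronic energy, moves the barrier, counted from the reactant at its lowest located minimum, by 0.4 kcal/mol, which counts as about the same.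

Now the climb itself, method by method. Keeping the structures of the saddle point and of the minima on both sides as B3LYP-D3(BJ)/def2-SVP gave them, the barrier in free energy (low modes after Grimme, 1 atm) above the minimum at the reactant end of the path in the gas phase is 17.9 kcal/mol at B3LYP-D3(BJ)/def2-SVP, 18.4 kcal/mol at B3LYP/6-31G(d), 17.0 kcal/mol at B3LYP-D3(BJ)/def2-TZVP, 21.2 kcal/mol at M06-2X/6-311+G(d,p) and 21.8 kcal/mol at ωB97M-V/def2-TZVP. The blind forecast of 25.0 kcal/mol for the barrier in free energy (low modes after Grimme, 1 atm) above the minimum at the reactant end of the path at ωB97M-V/def2-TZVP//B3LYP-D3(BJ)/def2-SVP in the gas phase came out 3.2 kcal/mol too high.

Next comes the shape of the path. The path runs in one stage, and the saddle point carries a single imaginary frequency of 608i cm-1. The bond to watch is the one that opens, and the optimised structures have C3-C4 at 1.58 Å at the reactant end of the path and C3-C4 at 2.06 Å at the transition state. Concerning that distance, the forecast of 2.12 Å for C3-C4 came out 0.06 Å too long, which counts as a hit.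

For the atoms and bonds themselves, the bond orders are of Wiberg's kind, in the IAO basis and the charges are IAO charges, at B3LYP-D3(BJ)/def2-SVP. C3 carries 0.35 e on C3 at the reactant end of the path and 0.35 e on C3 at the transition state. C4 carries 0.04 e on C4 at the reactant end of the path and 0.01 e on C4 at the transition state. The opening bond shows a C3-C4 bond order of 0.42, and C3-C4 has covered 54% of the way to its product bond order. The other three bonds carry a C3-C1 bond order of 1.26, a C8-C4 bond order of 1.28 and a C1-C8 bond order of 1.36. As for where the saddle point stands on the path, the blind forecast that the transition state would be central holds: the transition state is central.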